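Student: If I change the level of theory, what happens to the barrier of this ring-forming step?

Let us begin with the drawing, because everything else hangs on it: `Cl/[C:4]([CH:1]=[CH2:3])=[CH:9]\CCC/[CH:5]=[CH:2]/Cl>>Cl[C:4]1=[CH:1][CH2:3][C@H:2](Cl)[C@H:5]2CCC[C@H:9]12`. One chlorine sits on C4, inside the conjugated run of C3, C1, C4 and C9. The other sits on C2, at one end of the double bond between C2 and C5. Three methylene groups link C9 to C5, and C3 is a bare methylene end.

Now follow the atoms across the arrow. C3-C2 and C9-C5 form, so two new bonds appear. C1-C4 rises to a double bond, while C3-C1, C4-C9 and C2-C5 each drop to a single bond. The product has a six-membered ring fused to a five-membered ring. The step drawn here, read from left to right, is an intramolecular Diels-Alder reaction.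

The saddle point and the minima on both sides were optimised at B3LYP-D3(BJ)/def2-SVP, and the saddle point has a trans ring fusion. Each other level is a single point on those geometries. That leaves two open questions for you: what does each new level do to the barrier, and how high is the barrier at each one?

Energies are given in electronic energy at B3LYP-D3(BJ)/def2-SVP in the gas phase and a barrier is counted from the reactant at its lowest located minimum, unless something else is named. We take the shifts one level at a time. For the first of them, in electronic energy in the gas phase, the change from B3LYP-D3(BJ)/def2-SVP to M06-2X/6-311+G(d,p)//B3LYP-D3(BJ)/def2-SVP raises the barrier, counted from the reactant at its lowest located minimum, by 2.1 kcal/mol. Next comes the other single-point level: in electronic energy in the gas phase, the change from B3LYP-D3(BJ)/def2-SVP to M06-2X/def2-TZVP//B3LYP-D3(BJ)/def2-SVP raises the barrier, counted from the reactant at its lowest located minimum, by 3.4 kcal/mol.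

Now for the heights themselves: the barrier in electronic energy above the reactant at its lowest located minimum in the gas phase, always with the saddle point and the minima on both sides as optimised at B3LYP-D3(BJ)/def2-SVP, comes to 27.0 kcal/mol at B3LYP-D3(BJ)/def2-SVP, 29.1 kcal/mol at M06-2X/6-311+G(d,p) and 30.4 kcal/mol at M06-2X/def2-TZVP.

The product end of the path is a separate question: where does it lie relative to the reactant? Starting from the geometry's own level, the calculation puts the step at a -34.1 kcal/mol reaction energy at B3LYP-D3(BJ)/def2-SVP in the gas phase, in electronic energy, between the reactant and the product, each at its lowest located minimum. Next in line stands a -37.9 kcal/mol reaction energy at M06-2X/6-311+G(d,p)//B3LYP-D3(BJ)/def2-SVP in the gas phase, in electronic energy, between the reactant and the product, each at its lowest located minimum. The third value is a -35.7 kcal/mol reaction energy at M06-2X/def2-TZVP//B3LYP-D3(BJ)/def2-SVP in the gas phase, in electronic energy, between the reactant and the product, each at its lowest located minimum.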